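`C[CH:6]=[C:3]=O.COC(C)=[C:8]=[O:9]`

Two new bonds have to be made here, C6-C8 and C3-O9, and nothing is broken outright: C6-C3 and C8-O9 each drop to a single bond. In `C[CH:6]=[C:3]=O`, C6 is the carbon that bears the methyl group and C3 is the carbonyl carbon. In `COC(C)=[C:8]=[O:9]`, C8 and O9 are the carbonyl carbon and its oxygen, and the neighbouring carbon carries the methoxy and methyl groups. The product `CO/C(C)=[C:8]1/[O:9][C:3](=O)[C@@H:6]1C` has a four-membered ring of C8, C6, C3 and O9, with a carbonyl group on C3 and an exocyclic double bond on C8. The step drawn here, read from left to right, is a [2+2] cycloaddition of two ketenes to a 4-alkylidene beta-lactone (the diketene type).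

The saddle point and the minima on both sides were optimised at B3LYP-D3(BJ)/def2-SVP in the gas phase, and every other level named below is a single point on those structures. How high is the barrier at the level of the geometry, what is the energy of the whole step, and how far do these numbers differ from level to level? Barriers are counted from the separated molecules; unless something else is named they are given in electronic energy, in the gas phase, at B3LYP-D3(BJ)/def2-SVP. The calculation finds a 10.0 kcal/mol barrier in electronic energy above the separated molecules at B3LYP-D3(BJ)/def2-SVP in the gas phase. The whole step comes with a reaction energy of -40.8 kcal/mol in electronic energy between the separate, relaxed molecules of the two sides at B3LYP-D3(BJ)/def2-SVP in the gas phase.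

Take the basis set next, with the functional kept. What does B3LYP-D3(BJ)/6-31G(d) give? Here the step has a 9.2 kcal/mol barrier in electronic energy above the separated molecules at B3LYP-D3(BJ)/6-31G(d)//B3LYP-D3(BJ)/def2-SVP in the gas phase. Beside it stands a reaction energy of -41.8 kcal/mol in electronic energy between the separate, relaxed molecules of the two sides at B3LYP-D3(BJ)/6-31G(d)//B3LYP-D3(BJ)/def2-SVP in the gas phase. Set against B3LYP-D3(BJ)/def2-SVP, B3LYP-D3(BJ)/6-31G(d)//B3LYP-D3(BJ)/def2-SVP moves the barrier, counted from the separated molecules, by 0.8 kcal/mol, which counts as about the same, both in electronic energy in the gas phase.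

Turn now to a second functional, with the basis set of the geometry's own level. How high is the barrier with PBE0-D3(BJ)/def2-SVP? This step shows a 6.8 kcal/mol barrier in electronic energy above the separated molecules at PBE0-D3(BJ)/def2-SVP//B3LYP-D3(BJ)/def2-SVP in the gas phase. For the whole step there is a reaction energy of -48.8 kcal/mol in electronic energy between the separate, relaxed molecules of the two sides at PBE0-D3(BJ)/def2-SVP//B3LYP-D3(BJ)/def2-SVP in the gas phase. Set against B3LYP-D3(BJ)/def2-SVP, PBE0-D3(BJ)/def2-SVP//B3LYP-D3(BJ)/def2-SVP lowers the barrier, counted from the separated molecules, by 3.2 kcal/mol, both in electronic energy in the gas phase.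

A third functional comes next, on that basis set again. What does ωB97X-D/def2-SVP return for the two quantities? The answer for the saddle point is an 11.7 kcal/mol barrier in electronic energy above the separated molecules at ωB97X-D/def2-SVP//B3LYP-D3(BJ)/def2-SVP in the gas phase. With it comes a reaction energy of -46.4 kcal/mol in electronic energy between the separate, relaxed molecules of the two sides at ωB97X-D/def2-SVP//B3LYP-D3(BJ)/def2-SVP in the gas phase. Set against B3LYP-D3(BJ)/def2-SVP, ωB97X-D/def2-SVP//B3LYP-D3(BJ)/def2-SVP raises the barrier, counted from the separated molecules, by 1.7 kcal/mol, both in electronic energy in the gas phase.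

Now that functional stays and the basis set changes, to give ωB97X-D/6-311+G(d,p). The saddle point now stands at a 12.4 kcal/mol barrier in electronic energy above the separated molecules at ωB97X-D/6-311+G(d,p)//B3LYP-D3(BJ)/def2-SVP in the gas phase. The two ends of the step are separated by a reaction energy of -40.2 kcal/mol in electronic energy between the separate, relaxed molecules of the two sides at ωB97X-D/6-311+G(d,p)//B3LYP-D3(BJ)/def2-SVP in the gas phase. Set against B3LYP-D3(BJ)/def2-SVP, ωB97X-D/6-311+G(d,p)//B3LYP-D3(BJ)/def2-SVP raises the barrier, counted from the separated molecules, by 2.4 kcal/mol, both in electronic energy in the gas phase.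

A fourth functional remains, on that last basis set. What does M06-2X/6-311+G(d,p) give? For the saddle point the calculation has an 11.2 kcal/mol barrier in electronic energy above the separated molecules at M06-2X/6-311+G(d,p)//B3LYP-D3(BJ)/def2-SVP in the gas phase. The whole step carries a reaction energy of -39.8 kcal/mol in electronic energy between the separate, relaxed molecules of the two sides at M06-2X/6-311+G(d,p)//B3LYP-D3(BJ)/def2-SVP in the gas phase. Set against B3LYP-D3(BJ)/def2-SVP, M06-2X/6-311+G(d,p)//B3LYP-D3(BJ)/def2-SVP raises the barrier, counted from the separated molecules, by 1.2 kcal/mol, both in electronic energy in the gas phase.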